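The forecaster thought first of the alkene and judged it only mildly deactivated by the allylic hydroxyl group and the nearby diyne. It reasoned that neither partner would be strongly polarised and that the fluorine para to the dipole carbon should have little effect.

The reaction as drawn is `C(C)CCCC[C@H](O)/C=C\[C@@H](C#CC#C[C@@H](O)[CH:8]=[CH2:4])O.c1cc(ccc1[C:2]#[N+:5][O-:6])F>>C(CC[C@@H](/C=C\[C@H](O)C#CC#C[C@H]([C@H:8]1[CH2:4][C:2](=[N:5][O:6]1)c1ccc(F)cc1)O)O)CCC`. In kind, the step is a cycloaddition of a nitrile oxide to a terminal alkene.

What must change between the drawn structures? The substrate carries a vinyl group, with C8 attached to the rest of the chain and C4 as its methylene end. In the fluorophenyl nitrile oxide, C2 carries the aryl ring and is bonded to N5, which is bonded to O6. In the product C4-C2 and C8-O6 are new bonds, C4-C8 turns into a single bond and C2-N5 goes from a triple to a double bond. The drawn product holds a five-membered ring.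

How long should the new bonds be at the transition state? The forecaster had the drawings, the bonds that change, the method and the questions, and no number. The forecaster reasoned that C4-C2 should be the shorter bond because the terminal carbon would be unsubstituted and the carbon end of the dipole would have the larger orbital coefficient in the key interaction. It expected C8-O6 to remain longer because oxygen should bond late and C8 would carry the carbinol substituent.

How high should the barrier be? The forecaster reasoned that the linear dipole would have to bend and the alkene would have to pyramidalise. It thought the strongly exothermic ring formation would help. The forecaster pictured the flexible polyol holding the dipole oxygen through a hydroxyl group, with contacts between the aryl ring and the diyne. It expected that stabilisation to be partly lost at the saddle point, and it weighed this as a real cost.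

Both geometries and energies were taken from the neural network potential OrbMol v2. The potential imitates ωB97M-V with def2-TZVPD. Energies and geometries both carry a correction from a small network taught on similar steps at the potential's target DFT level. The measure is gas-phase electronic energy, from the two partners' complex.

How large is the barrier, then? The calculation arrives at a barrier that comes to 17.6 kcal/mol. The blind guess of 13.0 kcal/mol for the barrier was 4.6 kcal/mol too low. Only one starting conformer and arrangement of the partners was followed.

What separates the two sides of the step? The computed energies give a reaction energy that comes to -45.8 kcal/mol between the minima at either end. The ring of the product holds C4-C2 at 1.51 Å at the end of the path and C8-O6 at 1.43 Å at the end of the path.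

The charges and the Wiberg bond orders were taken from GFN2-xTB. How far have the bonds come at the transition state? The new bonds show C4-C2 with a bond order of 0.28 in the transition state and C8-O6 with a bond order of 0.21. The bonds of the partners themselves show C4-C8 with a bond order of 1.67, C2-N5 with a bond order of 2.06 and N5-O6 with a bond order of 1.38.

And the lengths of the new bonds? The computed structure has a C4-C2 length of 2.17 Å at the transition state. The guess of 2.24 Å for C4-C2 came out 0.07 Å too long. For the carbon-oxygen bond, the same structure has C8-O6 of length 2.22 Å in the transition state. The guess of 2.40 Å for C8-O6 proved 0.18 Å too long.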